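`Br[C:4]([CH:5]=[CH2:3])=[CH2:7].O=C1OCC[C:2]1=[CH2:1]`

In four reactions of a diene bearing a different group on C4 with one partner, `[CH2:1]=[C:2]1CCOC1=O`, how high is the barrier, and which other quantity changes from member to member along with it?

The bonds change in a ring of six atoms that runs C1, C2, C3, C5, C4, C7 and back to C1. Four of these atoms belong to the diene, the chain C3, C5, C4, C7, and two belong to the partner, C1 and C2 of its exocyclic double bond. The bromo member stands for all four: `Br[C:4]([CH:5]=[CH2:3])=[CH2:7].O=C1OCC[C:2]1=[CH2:1]>>O=C1OCC[C@:2]12[CH2:3][CH:5]=[C:4](Br)[CH2:7][CH2:1]2`. Two bonds form. C3-C2 joins a methylene end of the diene to the ring carbon of the partner, and C7-C1 joins the other methylene end of the diene to the methylene end of the partner. No bond breaks as drawn. In the diene, C3-C5 drops to a single bond, C4-C7 drops to a single bond and C5-C4 rises to a double bond. In the partner, C2-C1 drops to a single bond. All six changes belong to the same step.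

The drawn product has a new six-membered ring that shares one carbon with the five-membered ring of the partner. That shared carbon is C2, which ends up bonded to four carbons, one of them the carbonyl carbon of the partner's ring. The double bond of the new ring lies between C5 and C4.

What differs is the group on C4. The diene is `[CH2:3]=[CH:5][C:4](=[CH2:7])Br` in the bromo member, `[CH2:3]=[CH:5][C:4](=[CH2:7])Cl` in the chloro member, `[CH2:3]=[CH:5][C:4](=[CH2:7])F` in the fluoro member and `[CH2:3]=[CH:5][C:4](=[CH2:7])C` in the methyl member. The partner stays the same throughout. C4 is an inner carbon of the diene, bonded to C5 and C7, and it is itself one of the six atoms of the ring, while the varied group is attached to it from outside that ring. Counting along the chain from C4, C7 is one bond away and C3 is two bonds away, by way of C5. In the product the group is still on C4, now a carbon of the new double bond. As drawn, the members fall into two groups by the atom bound to C4: a halogen atom in the bromo, chloro and fluoro members, and a carbon atom in the methyl member. The place of the group and the size of the ring at the transition state are common to all four.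

The structures leave the energies open. The level is ωB97M-V/def2-TZVP//B3LYP-D3(BJ)/def2-SVP in the gas phase and the energies are given in electronic energy, unless something else is named; a barrier is counted from the separated molecules. Take the bromo and chloro members side by side: in the calculation, the barrier in electronic energy above the separated molecules at ωB97M-V/def2-TZVP//B3LYP-D3(BJ)/def2-SVP in the gas phase for the bromo member, 16.6 kcal/mol, and that for the chloro member, 17.0 kcal/mol, are about the same. The fluoro and methyl members make the other pair: the barrier in electronic energy above the separated molecules at ωB97M-V/def2-TZVP//B3LYP-D3(BJ)/def2-SVP in the gas phase for the fluoro member, 18.4 kcal/mol, and that for the methyl member, 18.0 kcal/mol, are about the same. The four barriers cover a range of 1.8 kcal/mol between the lowest and the highest value of the barrier in electronic energy above the separated molecules at ωB97M-V/def2-TZVP//B3LYP-D3(BJ)/def2-SVP in the gas phase in the series.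

Now the reaction energies. In rising order of the reaction energy in electronic energy between the separate, relaxed molecules of the two sides at ωB97M-V/def2-TZVP//B3LYP-D3(BJ)/def2-SVP in the gas phase: the bromo member, -49.5 kcal/mol, and the chloro member, -49.4 kcal/mol, about the same; the fluoro member, -48.3 kcal/mol, and the methyl member, -48.2 kcal/mol, about the same.

Does the reaction energy go along with the barrier here?

Among the four members, in every pair that differs in both, the lower barrier in electronic energy above the separated molecules at ωB97M-V/def2-TZVP//B3LYP-D3(BJ)/def2-SVP in the gas phase goes with the lower reaction energy between the separate, relaxed molecules of the two sides.

For the transition states, by bond order is meant the Wiberg bond order in the IAO basis, at B3LYP-D3(BJ)/def2-SVP. How far along the path do they stand? The transition state is early in all four members.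

The two new bonds differ as drawn: C7-C1 starts from C7, next to C4, and C3-C2 starts from C3, next to C5. Which of them has come further in each member? C7-C1 has made 46% of its change in bond order at the transition state of the bromo member, while C3-C2 has made 25% of its change in bond order. In the chloro case the answer runs the same way: at the transition state of the chloro member, C3-C2 is less advanced than C7-C1. At the transition state of the fluoro member, C7-C1 is further along than C3-C2, and at the transition state of the methyl member, C7-C1 is further along than C3-C2.

What distance separates C7 and C1 at the saddle point? The optimised structures have C7-C1 at 2.08 Å at the transition state of the bromo member, beside C7-C1 at 2.07 Å at the transition state of the chloro member. For the remaining two, the computed geometries have C7-C1 at 2.09 Å at the transition state of the fluoro member and C7-C1 at 2.09 Å at the transition state of the methyl member.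

How evenly do the two new bonds change? The calculation finds a synchronicity of 0.71 at the transition state of the bromo member and a synchronicity of 0.70 at the transition state of the chloro member. The remaining two show a synchronicity of 0.72 at the transition state of the fluoro member and a synchronicity of 0.71 at the transition state of the methyl member.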